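Notes to self on a single step. Start at the reactant end, with the two partners as drawn, and keep the labels in view: `N[CH-:5][NH+:2]=[CH2:6].C[CH:3](C)C>>C[C:3](C)(C)[CH:5](N)[NH:2][CH3:6]`.

One partner is a short open chain. C5 carries an amino group, one hydrogen and the formal negative charge. It is joined to N2, which carries one hydrogen and the formal positive charge, and N2 is double-bonded to C6, a methylene end. The other partner is a branched alkane: C3 sits in the middle with three methyl groups and H3 on it. There is no ring on either side of the arrow.

Now the product side as drawn. C3 is joined to C5, and C5 still holds its amino group and N2. C6 has picked up H3 and is now a methyl group on N2. Both formal charges are gone, and C3 has become the central carbon of a tert-butyl group on C5. Reading the two sides against each other: C3-C5 forms, C6-H3 forms, C3-H3 breaks. That makes two bonds forming and one breaking, with H3 passing from C3 to C6. What I want from the path is where the transition state sits and how these three bonds share the work.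

Conventions for what comes: energies are given in electronic energy at B3LYP-D3(BJ)/def2-SVP in the gas phase, unless something else is named, and a barrier is counted from the complex of the two partners. Charges are IAO charges and bond orders are Wiberg bond orders in the IAO basis.

The atoms to watch are C3, C5, C6 and H3, and in the calculation at 1% of the stretch of the path in which the bonds change the electronic energy at B3LYP-D3(BJ)/def2-SVP in the gas phase is 11.3 kcal/mol above the complex of the two partners, with C3-C5 at 3.03 Å (bond order 0.02), C6-H3 at 1.87 Å (0.09), C3-H3 at 1.11 Å (0.84).

Where does the transition state lie on this stretch? The transition state lies at 19% of the stretch of the path in which the bonds change. How high is it? The computed path has a barrier in electronic energy above the complex of the two partners at B3LYP-D3(BJ)/def2-SVP in the gas phase that comes to 31.9 kcal/mol. Beside it stands a barrier in electronic energy above the complex of the two partners at ωB97M-V/def2-TZVP//B3LYP-D3(BJ)/def2-SVP in the gas phase that comes to 36.6 kcal/mol.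

How far have the three bonds gone at that saddle point, counted by bond order? The three forming and breaking bonds have made 54% of their change in bond order at the transition state, on average: by that measure (under 40% early, over 60% late) it is central; where it lies on the way, in per cent of the stretch, is another measure.

Do the bonds change together or one after the other? Along the path C3-C5 lags behind C3-H3, and along the path C3-C5 lags behind C6-H3. Where does each of them reach its midpoint? C6-H3 is half changed at 15% of the stretch of the path in which the bonds change, C3-H3 is half changed at 16% of that stretch, and C3-C5 is half changed at 47% of that stretch. Along the path C6-H3 and C3-H3 change together. The path has a single stage.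

At C3 and C5, the pair joined in the drawn product, at 98% of the stretch of the path in which the bonds change the electronic energy at B3LYP-D3(BJ)/def2-SVP in the gas phase is 10.6 kcal/mol below the complex of the two partners, with C3-C5 at 1.93 Å (bond order 0.78), C6-H3 at 1.10 Å (0.95), C3-H3 at 2.60 Å (0.01). At 98% of that stretch the path is not yet at its end: the energy there lies 26.6 kcal/mol above the minimum at the product end of the path. The calculation finds a reaction energy of -37.2 kcal/mol in electronic energy between the minima at the two ends of the path at B3LYP-D3(BJ)/def2-SVP in the gas phase.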